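The forecaster could see the two structures, the bonds that change, the level and the medium. It could see no number of the calculation. Let us put the step on the board as it saw it: `CO[CH:10]=[CH2:5].Fc1cc(F)cc([C:7](=[O:2])[O:8][OH:1])c1>>CO[C@H:10]1[CH2:5][O:1]1.Fc1cc(F)cc([C:7]([OH:2])=[O:8])c1`.

The step drawn here, read from left to right, is an epoxidation of an alkene by a peracid (the Prilezhaev reaction).

Partner A is `[CH2:5]=[CH:10]OC`, which bears C5 and C10, and partner B is `[O:2]=[C:7]([O:8][OH:1])c1cc(F)cc(F)c1`, which bears O1, O2, H1, C7 and O8.

Let us read the board slowly. In partner A, C10 carries the methoxy group and C5 is the methylene end of the double bond. In partner B, O1 carries H1 and is joined to O8. O8 is joined to C7, C7 is doubly bonded to O2, and the benzene ring on C7 carries two fluorine atoms. Three bonds form: C5-O1, C10-O1 and H1-O2. Two break: O1-H1 and O1-O8.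

Now we follow the forecaster's reasoning. The forecaster reasoned that the methoxy group on C10 would make the alkene a strong nucleophile toward O1. It reasoned that the two fluorines should make O1 more electrophilic. The forecaster expected both effects to bring the electronic barrier down, and it argued that the entropy lost in a bimolecular step would push the free-energy barrier back up. The forecaster concluded with one figure for that free-energy barrier.

The forecaster reasoned that positive charge would gather at C10 next to the oxygen lone pair. It expected O1 to approach C5 more closely, and it expected C10-O1 to stay long. The forecaster judged that an electron-rich alkene meeting an activated peracid should reach the transition state before the midpoint of the oxygen transfer. It expected O1-O8 to be moderately stretched, and it expected the new carbon-oxygen bonds to be far from formed. The forecaster concluded that the transition state would be early.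

Now we turn to the saddle point itself, and we take its features one at a time. The optimised structure has a single imaginary frequency of 403i cm-1.

We begin with the peroxide link. Along the path the calculation has O1-O8 measuring 1.42 Å at the reactant end of the path and O1-O8 measuring 1.81 Å at the transition state. The forecast of 1.85 Å for O1-O8 came out 0.04 Å too long, which counts as a hit.

Next we look at the carbon that bears the methoxy group. The saddle point has C10-O1 measuring 2.41 Å. For this bond, the forecast of 2.30 Å for C10-O1 came out 0.11 Å too short, which counts as a hit.

The methylene end belongs on the board beside it. C10-O1 at the transition state, 2.41 Å, is longer than C5-O1, 2.01 Å.

Then comes the hydrogen, with both of its bonds in view. O1-H1 at the transition state, 1.00 Å, is shorter than H1-O2, 1.69 Å.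

To follow the progress of each bond we need a measure: by bond order is meant the Wiberg bond order in the IAO basis, by charge the IAO charge, at B3LYP-D3(BJ)/def2-SVP. We start with two bonds to O1 that carry heavy atoms. O1-O8 has made 46% of its change in bond order at the transition state, and C5-O1 has made 39% of its change in bond order. Then we write down the remaining three. C10-O1 has made 15% of its change in bond order. H1-O2 has made 9% of its change in bond order, and O1-H1 has made 7% of its change in bond order. The several forming and breaking bonds have made 23% of their change in bond order on average. The blind forecast that the transition state would be early holds: this is an early transition state.

What does the path look like as a whole? The path runs in one stage, with a synchronicity of 0.59 at the transition state. On the two new bonds to the alkene carbons, along the path C10-O1 lags behind C5-O1. Along the path O1-O8 changes before C10-O1. Along the path H1-O2 and O1-H1 change together.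

We can also look at the motion across the saddle. Of the stretching of the several forming and breaking bonds in the imaginary mode, C5-O1 makes up 48%. The peroxide link has its share in that motion too: of the stretching of the several forming and breaking bonds in the imaginary mode, O1-O8 makes up 32%.

Now the charge between the partners. Partner A has given up 0.36 e of charge at the transition state, and partner B has taken up 0.36 e of charge at the transition state. On O8 the calculation has O8 with a charge of -0.16 e at the reactant end of the path and O8 with a charge of -0.34 e at the transition state.

That brings us to the energy. Here the level is ωB97M-V/def2-TZVP//B3LYP-D3(BJ)/def2-SVP in the gas phase, energies are told in free energy (harmonic, 1 atm) and a barrier is measured from the separated molecules, save where something else is named. Let us begin with the cost of bringing the partners into their saddle-point shapes, in electronic energy: the 2.2 kcal/mol of electronic energy to distort partner A, the 24.9 kcal/mol of electronic energy to distort partner B and the electronic interaction energy of -19.2 kcal/mol between them add up to the barrier of 7.9 kcal/mol in electronic energy above the separated molecules at B3LYP-D3(BJ)/def2-SVP in the gas phase.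

We can ask next what a continuum does to that electronic barrier. In the calculation, the barrier, counted from the separated molecules, falls by 1.2 kcal/mol on the way from the gas phase into a conductor-like polarizable continuum model of toluene, at B3LYP-D3(BJ)/def2-SVP, in electronic energy. For the second medium, the barrier, counted from the separated molecules, falls by 2.5 kcal/mol on the way from the gas phase into a conductor-like polarizable continuum model of acetonitrile, at B3LYP-D3(BJ)/def2-SVP, in electronic energy.

Across the step as a whole, the calculation has a -49.2 kcal/mol reaction energy at ωB97M-V/def2-TZVP//B3LYP-D3(BJ)/def2-SVP in the gas phase, in free energy (harmonic, 1 atm), between the separate, relaxed molecules of the two sides.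

Last on the board comes the free-energy barrier, written out level by level. The barrier in free energy (harmonic, 1 atm) above the separated molecules in the gas phase, always with the saddle point and the minima on both sides as optimised at B3LYP-D3(BJ)/def2-SVP, comes to 18.6 kcal/mol at B3LYP-D3(BJ)/def2-SVP, 33.5 kcal/mol at M06-2X/def2-TZVP, 22.4 kcal/mol at PBE0-D3(BJ)/def2-SVP, 29.6 kcal/mol at ωB97X-D/def2-TZVP and 30.1 kcal/mol at ωB97M-V/def2-TZVP. The blind forecast of 22.0 kcal/mol for the barrier in free energy (harmonic, 1 atm) above the separated molecules at ωB97M-V/def2-TZVP//B3LYP-D3(BJ)/def2-SVP in the gas phase came out 8.1 kcal/mol too low.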